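A: The forecaster saw the structures and the bonds that change, and it saw no number from the calculation. The step as drawn is `O=[C:7]1[CH2:8][C@@H:4](c2cccc(F)c2)[CH2:6]1>>O=[C:7]=[CH2:8].Fc1cccc([CH:4]=[CH2:6])c1`. As drawn, from left to right, this step is a [2+2] cycloreversion of a cyclobutanone to a ketene and an alkene.

B: What can anyone read off the drawing?

A: The reactant `O=[C:7]1[CH2:8][CH:4](c2cccc(F)c2)[CH2:6]1` is a ketone with a four-membered ring. C7 carries the oxygen and is bonded to C8 and C6. C4 joins C8 to C6 and carries the fluorophenyl group. C8-C4 and C6-C7 break. C8-C7 rises to a double bond, and C4-C6 rises to a double bond. The fragments are the ketene `C=C=O` and the alkene `C=Cc1cccc(F)c1`.

B: Two bonds go, then. Which of them did the forecaster single out as the one to stretch more?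

A: The forecaster reasoned that breaking C8-C4 would leave electron deficiency or odd-electron character at C4. It expected the aryl ring to stabilize that site by conjugation. The forecaster reasoned that C7 and its oxygen would take up the complementary electron density through an enolate-like arrangement over C8, C7 and the oxygen.

B: And the other bond?

A: The forecaster argued that breaking C6-C7 would put the same character on a bare methylene at C6. It expected no stabilization there, so that bond should trail. The forecaster concluded that C8-C4 would be strongly stretched at the transition state, and it expected C6-C7 to be moderately elongated and still substantially bonded.

B: Where on the path was that point supposed to lie?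

A: The forecaster judged the step strongly uphill, with two strong sigma bonds traded for a pi bond and a cumulene. It expected a late transition state with the ring largely opened.

B: And the height of the barrier?

A: The forecaster reasoned from unsubstituted ring ketones, and it expected the conjugating aryl group on C4 to lower that barrier somewhat.

B: Take the geometry now. What of C8-C4?

A: The calculation has a C8-C4 distance of 1.57 Å at the reactant end of the path and a C8-C4 distance of 2.77 Å at the transition state. The forecast of 2.30 Å for C8-C4 came out 0.47 Å too short.

B: And C6-C7?

A: Here the optimised geometries carry a C6-C7 distance of 1.53 Å at the reactant end of the path and a C6-C7 distance of 1.72 Å at the transition state. The forecast of 1.85 Å for C6-C7 came out 0.13 Å too long, which counts as a hit.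

B: What does the bonding itself look like at that point?

A: The charges are IAO charges and the bond orders are of Wiberg's kind, in the IAO basis, at B3LYP-D3(BJ)/def2-SVP. The computed structure carries C8-C4 with a bond order of 0.20 at the transition state beside C6-C7 with a bond order of 0.65.

B: Put those on a scale from the reactant to the products.

A: C8-C4 has made 79% of its change in bond order, and C6-C7 has made 32% of its change in bond order.

B: What of the two bonds headed for double-bond character?

A: In the same structure we find C8-C7 with a bond order of 1.46 and C4-C6 with a bond order of 1.25.

B: What moves in the reaction coordinate?

A: The saddle point has a single imaginary frequency of 225i cm-1, and of the stretching of the two breaking bonds in the imaginary mode, C6-C7 makes up 84%.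

B: So where on the path does that point lie?

A: The two breaking bonds have made 56% of their change in bond order on average at the transition state. The blind forecast that the transition state would be late does not hold: the saddle point is central.

B: That leaves the energy.

A: Unless something else is named, an energy here is an electronic energy at ωB97X-D/def2-SVP on geometries from B3LYP-D3(BJ)/def2-SVP in the gas phase, and a barrier is counted from the minimum at the reactant end of the path. Between the ring and its two fragments lies a 26.0 kcal/mol reaction energy in electronic energy between the minima at the two ends of the path at ωB97X-D/def2-SVP//B3LYP-D3(BJ)/def2-SVP in the gas phase. The climb to the saddle point comes out as a 52.4 kcal/mol barrier in electronic energy above the minimum at the reactant end of the path at ωB97X-D/def2-SVP//B3LYP-D3(BJ)/def2-SVP in the gas phase. The blind forecast of 52.0 kcal/mol for the barrier in electronic energy above the minimum at the reactant end of the path at ωB97X-D/def2-SVP//B3LYP-D3(BJ)/def2-SVP in the gas phase came out 0.4 kcal/mol too low, which counts as a hit.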